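A methyl group has to move, and the forecaster thought of that at once. I lay the two reactants out for myself: `C#C[C:7](C)([OH:5])[CH3:6]` and `O=[C:3]=[NH:1]`. The products are `C#C[C:7](C)=[O:5]` and `O=[C:3]([NH2:1])[CH3:6]`. I read the bonds off the drawings. C6-C3 forms. N1-H5 forms. C6-C7 breaks. H5-O5 breaks. C7-O5 rises to a double bond. C3-N1 drops to a single bond. The six reacting atoms make one ring at the saddle point. That much is on the page.

Now the forecaster's reasoning, kept as its own. The forecaster judged a methyl group to be a poor fragment to hand over inside such a ring. It reasoned that a methyl carbon bonded partly to two carbons at once would cost much more than a shifted hydrogen would. The forecaster thought the transfer of H5 from O5 to N1 would be easy by comparison. It therefore expected H5-O5 to be only somewhat stretched at the saddle point, and it expected C6-C7 to be long there. The forecaster assumed that the alkyne on C7 would give the methyl transfer no real help. It reasoned that the cost of shifting a carbon fragment would decide the height, so the barrier should be high. In its overall bonding, the forecaster pictured a transition state that would be central.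

I commit to that picture and turn to the calculation.

Bond orders (Wiberg, IAO basis) and IAO charges are ours, at B3LYP-D3(BJ)/def2-SVP on the geometries of the RGD1 data set. The saddle point and the energies are that set's own: electronic energies at B3LYP-D3/TZVP in the gas phase, each side as the set optimised it, each molecule on its own. The set assigned the saddle point to this reaction with a trained classifier, and it reports no path followed from it at a DFT level.

I take the carbon bond that breaks. The optimised saddle point has a C6-C7 distance of 2.23 Å at the transition state. On this length, the forecast of 2.15 Å for C6-C7 was 0.08 Å too short, which counts as a hit. Next I ask about the bond from oxygen to hydrogen. Here I find an H5-O5 distance of 1.11 Å. The forecast of 1.25 Å for H5-O5 was 0.14 Å too long, which counts as a hit.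

The two forming bonds complete the ring. The geometry shows a C6-C3 distance of 2.11 Å and an N1-H5 distance of 1.39 Å.

Lengths are one measure. Bond orders are the other. For the breaking pair, the bond order of C6-C7 at the transition state, 0.40, is smaller than that of H5-O5, 0.53. For the forming pair, the bond order of C6-C3 at the transition state, 0.37, and that of N1-H5, 0.35, are about the same. The two bonds that only change order I note as well: the computed picture has a C7-O5 bond order of 1.30 at the transition state and a C3-N1 bond order of 1.59.

How far has each bond come? On the breaking side, C6-C7 has made 59% of its change in bond order, and H5-O5 has made 39% of its change in bond order. On the forming side, C6-C3 has made 39% of its change in bond order, and N1-H5 has made 38% of its change in bond order. I pool the four: on average the four forming and breaking bonds stand at 44% of their change in bond order. As to where the transition state stands, the blind forecast that the transition state would be central holds: the transition state is central.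

Now the energies. I take the two sides of the reaction, and the calculation gives a reaction energy that comes to -8.9 kcal/mol. The way back has a 73.7 kcal/mol reverse barrier above the separate products. The forward climb comes out as a 64.8 kcal/mol barrier above the separate reactants. For that height, the blind forecast of 58.0 kcal/mol for the barrier was 6.8 kcal/mol too low.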